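The bonds to be made in `C=CC[N:2]=[N+:7]=[N-:3].c1cc(C[C:4]#[CH:8])co1>>C=CC[n:2]1[n:7][n:3][c:4](Cc2ccoc2)[cH:8]1` are N2-C8 and N3-C4, and none has to be broken as drawn: N2, the azide nitrogen that carries the allyl group, bonds to C8, the alkyne carbon at the end of the chain, and the terminal nitrogen N3 bonds to C4, the substituted alkyne carbon. One molecule is an azide, a chain of the three nitrogens N2, N7 and N3 with a formal positive charge on the middle atom N7 and a formal negative charge on N3. The methylene carbon of the allyl group stands on N2, and the carbon-carbon double bond of that group lies one carbon further out. The other molecule is a terminal alkyne: C8 bears one hydrogen, and C4 bears a methylene group that links it to a furan ring, at a ring carbon one atom removed from the ring oxygen. The product has a new five-membered ring of three nitrogens and two carbons. C8-C4, a triple bond in the alkyne, and N7-N3, drawn double in the azide, are both ring bonds in the product, where N2 bears the allyl group, C8 its hydrogen and C4 the methylene group. For this reaction's class there is a card (a summary in numbers, counted over reactions of one class), made from 37 reactions that we computed ourselves; as drawn, each is a 1,3-dipolar cycloaddition of an azide to an alkyne; they all pair an azide with a terminal alkyne; the card takes, of each reaction, the path that bonds the substituted carbon of the alkyne to the terminal nitrogen of the azide. Among the card's reactions the group on the azide's nitrogen and the group on the methylene carbon beside a terminal triple bond change; that is all in which they differ as drawn. A barrier counts from the separated molecules; all energies are electronic, at ωB97M-V/def2-TZVP//B3LYP-D3(BJ)/def2-SVP in the gas phase. Half of the card's barriers lie under 19.4 kcal/mol, half over it; the middle eight tenths reach from 17.6 kcal/mol to 20.5 kcal/mol. On its own members, one left out at a time, the card's estimate errs by 0.8 kcal/mol on the mean and stays within two kcal/mol for 89% of them. For this reaction the estimate, the median of the other members, is 19.4 kcal/mol. This reaction's calculated barrier is 19.4 kcal/mol. Held against the range that eight in ten of the card's barriers fill, this barrier lies inside it. The estimate came out exactly right, to the tenth; the card's mean error is 0.8 kcal/mol. At the saddle point, N2-C8 measures 2.15 Å to 2.21 Å in eight of ten of the card's reactions, 2.18 Å by the card's estimate and 2.19 Å in the calculation; N3-C4 measures 2.17 Å to 2.24 Å in eight of ten of the card's reactions, 2.20 Å by the card's estimate and 2.20 Å in the calculation. To within 0.03 Å the two forming bonds are equally long in the card's estimate and in the calculation alike.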